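`COc1ccc([C:6](/[CH:1]=[CH:9]\[CH3:5])=[O:2])cc1`

A: Start with the drawing. C6 carries O2 as a carbonyl oxygen and also a para-methoxyphenyl ring. Next to it stands C1, doubly bonded to C9, and C9 carries the methyl carbon C5, which holds H5. Across that double bond, C5 stands cis to C6. The reaction as drawn is `COc1ccc([C:6](/[CH:1]=[CH:9]\[CH3:5])=[O:2])cc1>>COc1ccc(/[C:6](=[CH:1]/[CH:9]=[CH2:5])[OH:2])cc1`.

B: Which bonds must change?

A: H5-C5 breaks and H5-O2 forms. C5-C9 rises to a double bond, C9-C1 drops to a single bond, C1-C6 rises to a double bond and C6-O2 drops to a single bond. The step drawn here, read from left to right, is a [1,5] sigmatropic shift of hydrogen from a methyl group, cis to the carbonyl group, to the oxygen of an enone or enal, giving a dienol.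

B: What would one expect from these structures alone?

A: The forecaster pictured one cyclic transition state with H5 bridging C5 and O2 and no intermediate along the way. The forecaster reasoned that the ketone should be more stable than its dienol, so the step should run uphill. An uphill step should put the transition state toward the product side and make it late.

B: And the two bonds to H5?

A: The forecaster reasoned that H5-C5 should be well stretched and that H5-O2 should be only partly formed. It reasoned that the breaking should come before the forming.

B: And the height?

A: The forecaster argued that the hydrogen would have to move a long way, and it guessed the barrier from there.

B: Then let us follow H5 along the path.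

A: The setting, unless another is named: electronic energy, B3LYP-D3(BJ)/def2-SVP, the gas phase, with a barrier measured from the minimum at the reactant end of the path. Bond orders are Wiberg bond orders in the IAO basis. Take H5 between C5 and O2: once 24% of the stretch of the path in which the bonds change lies behind, the electronic energy at B3LYP-D3(BJ)/def2-SVP in the gas phase has come to 17.9 kcal/mol above the minimum at the reactant end of the path; H5-O2 measures 1.55 Å (bond order 0.14), H5-C5 measures 1.15 Å (0.76).

B: Where does the transition state lie?

A: The transition state is reached at 43% of the stretch of the path in which the bonds change. The blind forecast that the transition state would be late does not hold: judged by how far the bond changes have come at the transition state, 53% on average (under 40% early, over 60% late), the transition state is central; the per cent of the stretch says where it lies on the way, which is another measure.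

B: And the sequence of H5-C5 and H5-O2?

A: At the transition state, H5-C5 and H5-O2 are about equally far along. The blind forecast that H5-C5 would change before H5-O2 along the path stays open: the calculation does not settle it.

B: How many stages are there?

A: The forecast that the path would run in one stage holds: the path has a single stage.

B: How high is the top?

A: The calculation gives a 30.7 kcal/mol barrier above the minimum at the reactant end of the path, in electronic energy at ωB97M-V/def2-TZVP//B3LYP-D3(BJ)/def2-SVP in the gas phase. The path itself carries a 27.6 kcal/mol barrier above the minimum at the reactant end of the path, in electronic energy at B3LYP-D3(BJ)/def2-SVP in the gas phase. The blind forecast of 34.0 kcal/mol for the barrier in electronic energy above the minimum at the reactant end of the path at B3LYP-D3(BJ)/def2-SVP in the gas phase turned out 6.4 kcal/mol too high.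

B: What do H5-O2 and H5-C5 show past the top?

A: In the calculation, once 75% of the stretch of the path in which the bonds change lies behind, the electronic energy at B3LYP-D3(BJ)/def2-SVP in the gas phase has come to 17.7 kcal/mol above the minimum at the reactant end of the path; H5-O2 measures 0.99 Å (bond order 0.73), H5-C5 measures 1.73 Å (0.11). The point at 75% of that stretch is not the path's end: its energy stands 6.8 kcal/mol above the minimum at the product end of the path. The step has a reaction energy that comes to 10.9 kcal/mol between the minima at the two ends of the path, in electronic energy at B3LYP-D3(BJ)/def2-SVP in the gas phase.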